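Which atoms make up the ring in which the bonds change? In `CC(C)(C)[N+:2]([B-:5](F)(F)[CH2:9][CH:4]=[CH2:6])=[CH2:7]>>CC(C)(C)[N:2]([B:5](F)F)[CH2:7][CH2:6][CH:4]=[CH2:9]`, the reacting atoms at the saddle point form a ring of six, C7, N2, B5, C9, C4 and C6, in the shape of a boat. The step drawn here, read from left to right, is a transfer of the allyl group from boron to the imine carbon within the adduct of an allylborane with an imine, over a ring of six, giving an aminoborane.

Now the drawing, atom by atom. N2 bears a formal plus charge, a tert-butyl group and a double bond to the methylene carbon C7. B5 bears a formal minus charge, two fluorines and the chain C9, C4, C6, which ends in a double bond. Which bonds must change? C6-C7 forms and C9-B5 breaks. C4-C9 rises to a double bond, C6-C4 drops to a single bond, and N2-C7 drops to a single bond.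

That much the structures give. Two questions stay open: how high is the barrier, and how much does that number depend on the level that delivers it? A sceptic asks next where the structures came from. The saddle point and the minima on both sides were optimised at B3LYP-D3(BJ)/def2-SVP in the gas phase, and every other level is a single point on those structures. For the energies, unless the sentence names something else, read every energy as electronic energy at B3LYP-D3(BJ)/def2-SVP in the gas phase and every barrier as measured from the reactant at its lowest located minimum.

The difference each level makes comes before any barrier. What does ωB97X-D/def2-SVP do to the barrier? With B3LYP-D3(BJ)/def2-SVP as the reference, ωB97X-D/def2-SVP//B3LYP-D3(BJ)/def2-SVP gives a barrier, counted from the reactant at its lowest located minimum, that is 3.2 kcal/mol higher, in electronic energy in the gas phase. And with another basis set, at ωB97X-D/6-311+G(d,p)? With B3LYP-D3(BJ)/def2-SVP as the reference, ωB97X-D/6-311+G(d,p)//B3LYP-D3(BJ)/def2-SVP gives a barrier, counted from the reactant at its lowest located minimum, that is 5.0 kcal/mol higher, in electronic energy in the gas phase. And M06-2X/6-31G(d), whose name differs in both parts? With B3LYP-D3(BJ)/def2-SVP as the reference, M06-2X/6-31G(d)//B3LYP-D3(BJ)/def2-SVP gives a barrier, counted from the reactant at its lowest located minimum, that is 2.2 kcal/mol higher, in electronic energy in the gas phase.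

A difference needs its base. What is the barrier itself, level by level? The calculation starts from a barrier that comes to 13.9 kcal/mol in electronic energy above the reactant at its lowest located minimum at B3LYP-D3(BJ)/def2-SVP in the gas phase. Next stands a barrier that comes to 17.1 kcal/mol in electronic energy above the reactant at its lowest located minimum at ωB97X-D/def2-SVP//B3LYP-D3(BJ)/def2-SVP in the gas phase. Then comes a barrier that comes to 18.9 kcal/mol in electronic energy above the reactant at its lowest located minimum at ωB97X-D/6-311+G(d,p)//B3LYP-D3(BJ)/def2-SVP in the gas phase. The series closes with a barrier that comes to 16.1 kcal/mol in electronic energy above the reactant at its lowest located minimum at M06-2X/6-31G(d)//B3LYP-D3(BJ)/def2-SVP in the gas phase.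

One more thing has to be known: how does the product stand against the reactant? In the same order of levels, the calculation has a -21.7 kcal/mol reaction energy in electronic energy between the reactant and the product, each at its lowest located minimum at B3LYP-D3(BJ)/def2-SVP in the gas phase. Next stands a -23.9 kcal/mol reaction energy in electronic energy between the reactant and the product, each at its lowest located minimum at ωB97X-D/def2-SVP//B3LYP-D3(BJ)/def2-SVP in the gas phase. Then comes a -22.3 kcal/mol reaction energy in electronic energy between the reactant and the product, each at its lowest located minimum at ωB97X-D/6-311+G(d,p)//B3LYP-D3(BJ)/def2-SVP in the gas phase. The series closes with a -23.0 kcal/mol reaction energy in electronic energy between the reactant and the product, each at its lowest located minimum at M06-2X/6-31G(d)//B3LYP-D3(BJ)/def2-SVP in the gas phase.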